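Here is the step, `C/[N:2]=[CH:7]/[CH:5]=[CH:9]\[O:1][C:6](=O)c1ccc([N+](=O)[O-])cc1>>C[N:2](/[CH:7]=[CH:5]\[CH:9]=[O:1])[C:6](=O)c1ccc([N+](=O)[O-])cc1`, and you have one bond to make, N2-C6, and one to break, O1-C6. The step drawn here, read from left to right, is a 1,5-shift of an acyl group from oxygen to nitrogen.

What are you looking at on the left? It is one open chain. At one end stands N2, which bears a methyl group and a double bond to C7. C7 bears one hydrogen and is joined by a single bond to C5. C5 also bears one hydrogen and carries a double bond to C9, which bears one hydrogen as well. C9 is joined to O1, and O1 is joined to C6, the carbonyl carbon of the acyl group. The molecule is therefore an imine at one end and an enol ester at the other.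

What does C6 carry? It has its own carbonyl oxygen, which bears no label and keeps its double bond in both structures. It also carries a benzene ring, with a nitro group para to the ring carbon attached to C6.

What has to change along the chain? N2-C7 drops to a single bond, C7-C5 rises to a double bond, C5-C9 drops to a single bond, and C9-O1 rises to a double bond.

What is new on the right? N2 now bears three single bonds, to the methyl group, C7 and C6, and it is the nitrogen of a tertiary amide. C9 is an aldehyde carbon, and O1 is its carbonyl oxygen, bound to C9 alone.

Both barriers are electronic energies in the gas phase, counted from the reactant at its lowest located minimum, on geometries from B3LYP-D3(BJ)/def2-SVP. The barrier of this step: 11.0 kcal/mol at B3LYP-D3(BJ)/def2-SVP; 13.2 kcal/mol at B3LYP-D3(BJ)/def2-TZVP; the move, +2.2 kcal/mol. Among the 64 steps of its class computed alike the median move is +1.7 kcal/mol; between +0.7 kcal/mol and +2.5 kcal/mol lie eight of ten: this step lies inside that span. A next step of this class computed alike: its barrier at B3LYP-D3(BJ)/def2-SVP plus the class's median, give or take 1.0 kcal/mol, is what to expect at B3LYP-D3(BJ)/def2-TZVP: it held in eight of ten or more of these steps. Held against this step: the sum, 12.7 kcal/mol, lies 0.5 kcal/mol from the barrier at B3LYP-D3(BJ)/def2-TZVP, 13.2 kcal/mol: inside the allowance.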